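The ring in which the bonds change can be traced in the labels of the reaction as drawn: `COC(=O)C[N+:8](=[CH2:2])[O-:3].C=CC[CH:6]=[CH2:4]>>C=CC[C@H:6]1[CH2:2][N:8](CC(=O)OC)[O:3][CH2:4]1`. At the saddle point the reacting atoms C2, N8, O3, C4 and C6 form a ring of five atoms, and the transition state is exo, with allyl as the reference group. What has to happen in that ring? Reading the two sides of the drawing, C2-C6 forms and O3-C4 forms. C2-N8 drops to a single bond, and C6-C4 drops to a single bond. The formal charges drawn on N8 and O3 are gone in the product. N8 carries a methylene bearing the ester group, and C6 carries the allyl group, whose terminal alkene is drawn alike on both sides.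

As drawn, from left to right, this step is a 1,3-dipolar cycloaddition of a nitrone to an alkene.

Before trusting any energy, a sceptic asks what it stands on. The saddle point and the minima on both sides were optimised at B3LYP-D3(BJ)/def2-SVP, and each of the other levels is a single point on those geometries. Two things are open. How far does the barrier differ from one level to another? And what becomes of the reaction energy? Energies are given in electronic energy at B3LYP-D3(BJ)/def2-SVP in the gas phase and a barrier is counted from the separated molecules, unless something else is named.

The first test is B3LYP/6-31G(d), and the size of the difference is what has to be known: from B3LYP-D3(BJ)/def2-SVP to B3LYP/6-31G(d)//B3LYP-D3(BJ)/def2-SVP the barrier, counted from the separated molecules, rises by 8.2 kcal/mol; both barriers are in electronic energy in the gas phase. Does the next level, B3LYP-D3(BJ)/6-31G(d), differ as well? In the calculation, from B3LYP-D3(BJ)/def2-SVP to B3LYP-D3(BJ)/6-31G(d)//B3LYP-D3(BJ)/def2-SVP the barrier, counted from the separated molecules, moves by 0.6 kcal/mol: the two values count as about the same; both barriers are in electronic energy in the gas phase. What about M06-2X/def2-TZVP, with another functional and another basis set? For that pair of levels, from B3LYP-D3(BJ)/def2-SVP to M06-2X/def2-TZVP//B3LYP-D3(BJ)/def2-SVP the barrier, counted from the separated molecules, rises by 6.6 kcal/mol; both barriers are in electronic energy in the gas phase. The same question stands for PBE0-D3(BJ)/def2-TZVP. Once again the sign and the size have to be read: from B3LYP-D3(BJ)/def2-SVP to PBE0-D3(BJ)/def2-TZVP//B3LYP-D3(BJ)/def2-SVP the barrier, counted from the separated molecules, rises by 3.4 kcal/mol; both barriers are in electronic energy in the gas phase. One level remains, ωB97X-D/def2-SVP, which uses the basis set of the geometry's own level. To close the shifts, from B3LYP-D3(BJ)/def2-SVP to ωB97X-D/def2-SVP//B3LYP-D3(BJ)/def2-SVP the barrier, counted from the separated molecules, rises by 3.0 kcal/mol; both barriers are in electronic energy in the gas phase.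

A shift names a difference between two levels. The values themselves are still owed, and they come in the order just used, headed by the geometry's own level. On the geometries optimised at B3LYP-D3(BJ)/def2-SVP, the saddle point's and those of the minima on both sides, the barrier in electronic energy above the separated molecules in the gas phase comes to 7.0 kcal/mol at B3LYP-D3(BJ)/def2-SVP, 15.2 kcal/mol at B3LYP/6-31G(d), 6.4 kcal/mol at B3LYP-D3(BJ)/6-31G(d), 13.6 kcal/mol at M06-2X/def2-TZVP, 10.4 kcal/mol at PBE0-D3(BJ)/def2-TZVP and 10.0 kcal/mol at ωB97X-D/def2-SVP.

Now the second open question: where does the product stand against the separate starting molecules? Beginning from the geometry's own level, the calculation arrives at a -33.9 kcal/mol reaction energy at B3LYP-D3(BJ)/def2-SVP in the gas phase, in electronic energy, between the separate, relaxed molecules of the two sides. Next in line stands a -28.5 kcal/mol reaction energy at B3LYP/6-31G(d)//B3LYP-D3(BJ)/def2-SVP in the gas phase, in electronic energy, between the separate, relaxed molecules of the two sides. The same basis set appears in a -36.4 kcal/mol reaction energy at B3LYP-D3(BJ)/6-31G(d)//B3LYP-D3(BJ)/def2-SVP in the gas phase, in electronic energy, between the separate, relaxed molecules of the two sides. A further single point brings a -35.8 kcal/mol reaction energy at M06-2X/def2-TZVP//B3LYP-D3(BJ)/def2-SVP in the gas phase, in electronic energy, between the separate, relaxed molecules of the two sides. Its basis set is shared by a -35.6 kcal/mol reaction energy at PBE0-D3(BJ)/def2-TZVP//B3LYP-D3(BJ)/def2-SVP in the gas phase, in electronic energy, between the separate, relaxed molecules of the two sides. The last single point to ask yields a -40.5 kcal/mol reaction energy at ωB97X-D/def2-SVP//B3LYP-D3(BJ)/def2-SVP in the gas phase, in electronic energy, between the separate, relaxed molecules of the two sides.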